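Question: which bonds change in the step `N/[CH:8]=[C:2](/O)C[C:7](=O)[NH2:6]>>N[CH:8]([C:2]1(O)C[C:7]1=O)[NH2:6]`, and what stands at its reacting atoms? The steps classed with this one are steps that start from one molecule, taken from two public data sets and computed anew; they share one pattern of bonds with it: a carbon-carbon bond forms, a carbon-nitrogen bond forms, a carbon-nitrogen bond breaks and a carbon-carbon double bond becomes a single bond. Membership goes by the changing bonds and by which of them share an atom, not by what else the molecule bears; the largest member has 10 non-hydrogen atoms.

Answer: in the reactant, C8 carries an amino group and one hydrogen and is joined by a double bond to C2, which carries a hydroxyl group. C2 is also attached to a methylene carbon, and this methylene carbon links it to C7. C7 is the carbonyl carbon of a primary amide: it bears the carbonyl oxygen and the nitrogen N6, which has two hydrogens. The reactant is therefore an open chain with an amino group and a hydroxyl group at the two ends of its double bond and an amide group at the other end of the chain. In this one step C7-N6 breaks, N6-C8 forms, C7-C2 forms, and C2-C8 drops to a single bond. At the saddle point C2, C7, N6 and C8 form a ring of four atoms. The product has a new three-membered ring of C2, C7 and the methylene carbon, and C7 is now a ring ketone carbon. C2 bears the hydroxyl group and C8, and C8 bears two nitrogens, the amino group and N6, on one carbon with its hydrogen.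

In this class one molecule passes through the saddle point; level, geometries and harmonic frequencies: B3LYP-D3(BJ)/def2-SVP, gas phase; both barriers count from the minimum at the reactant end of the path. To the electronic barrier is added the change in zero-point energy, the energy that a molecule's vibrations keep even at absolute zero. The electronic barrier of this step, 77.7 kcal/mol, becomes 76.5 kcal/mol with zero-point energy: the correction amounts to -1.2 kcal/mol. In the 180 steps counted for this class the median correction is -2.0 kcal/mol, four in five from -3.8 kcal/mol to -1.2 kcal/mol; this step's correction lies at the upper end of that range. With 2.0 kcal/mol taken off, the electronic barrier met the barrier with zero-point energy within 1.8 kcal/mol in at least four of five counted steps; the same serves for a further step of the class. Here: 77.7 kcal/mol less 2.0 kcal/mol leaves 75.7 kcal/mol, against 76.5 kcal/mol computed: 0.8 kcal/mol apart, inside the margin.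

How often such an estimate holds was counted on some computed cases of the class; for further cases it may hold less often.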